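We begin at the reactant end of the path, with the two molecules on the board and every bond as drawn. The step on our board runs `C[C:7](C)=[N+:1]=[N-:9].C[C:5](C)=[CH:2]C1CC1>>C[C:7]1(C)[N:1]=[N:9][C@@H:2](C2CC2)[C:5]1(C)C`. As drawn, from left to right, this step is a 1,3-dipolar cycloaddition of a diazo compound to an alkene.

Let us read the left-hand molecule. C7 carries two methyl groups and a double bond to N1, and N1 carries a double bond to N9. N1 bears the formal positive charge and N9 the formal negative charge. Now the right-hand molecule. C5 carries two methyl groups, C2 carries one hydrogen and a ring of three carbons, and C5 and C2 share the double bond.

Now we turn to the product side of the drawing. C7 and C5 each keep their two methyl groups, C2 keeps its ring of three carbons, and a new ring of five atoms runs through C7, N1, N9, C2 and C5. Two bonds form to make that ring: C7-C5 forms and N9-C2 forms. C5-C2 drops to a single bond. C7-N1 drops to a single bond.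

So we have two new bonds to watch along the path, and we want numbers for them. We set our terms now. The setting, unless another is named: electronic energy, B3LYP-D3(BJ)/def2-SVP, the gas phase, with a barrier measured from the complex of the two partners. The charges are IAO charges and the bond orders are of Wiberg's kind, in the IAO basis.

Our eyes go to C7 and C5, and to N9 and C2. 2% of the way along the stretch of the path in which the bonds change, the electronic energy at B3LYP-D3(BJ)/def2-SVP in the gas phase lies 11.8 kcal/mol above the complex of the two partners; C7-C5 measures 2.75 Å (bond order 0.05), N9-C2 measures 2.56 Å (0.06).

Where on the path does the transition state lie? The transition state lies at 39% of the stretch of the path in which the bonds change. How far have the two forming bonds come there? At the transition state the two forming bonds stand, on average, at 34% of their change in bond order; under 40% counts as early and over 60% as late, so it is early; the per cent of the stretch measures something else, the place on the way. Which of C7-C5 and N9-C2 stands further along at that point? At the transition state, C7-C5 and N9-C2 are about equally far along. How high is that transition state? The calculation gives a 21.5 kcal/mol barrier in electronic energy above the complex of the two partners at B3LYP-D3(BJ)/def2-SVP in the gas phase. Beside it stands a 23.2 kcal/mol barrier in electronic energy above the complex of the two partners at ωB97M-V/def2-TZVP//B3LYP-D3(BJ)/def2-SVP in the gas phase.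

Do C7-C5 and N9-C2 change together, or does one go while the other waits? Along the path C7-C5 and N9-C2 change together. C7-C5 reaches half of its change at 49% of the stretch of the path in which the bonds change, and N9-C2 reaches half of its change at 52% of that stretch. Along the path the bonds change in one stage.

We go on along the path and keep our eyes on C7-C5 and N9-C2. 96% of the way along the stretch of the path in which the bonds change, the electronic energy at B3LYP-D3(BJ)/def2-SVP in the gas phase lies 13.0 kcal/mol below the complex of the two partners; C7-C5 measures 1.71 Å (bond order 0.89), N9-C2 measures 1.64 Å (0.88). The point at 96% of that stretch is not the path's end: its energy stands 10.2 kcal/mol above the minimum at the product end of the path. For the step as a whole we have a -23.2 kcal/mol reaction energy in electronic energy between the minima at the two ends of the path at B3LYP-D3(BJ)/def2-SVP in the gas phase. With the geometries unchanged, a better level, ωB97M-V/def2-TZVP, gives this step a reaction energy of -33.6 kcal/mol.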